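`CO[C:2]1=[CH:8][C:7](=O)[C@@H:9]1C>>CO/[C:2]([CH:8]=[C:7]=O)=[CH:9]/C`

`C[C@@H:9]1[C:7](=O)[CH:8]=[C:2]1c1c(F)c(F)c(F)c(F)c1F>>C/[CH:9]=[C:2](/c1c(F)c(F)c(F)c(F)c1F)[CH:8]=[C:7]=O`

The pair shown is made of two reactions of a single class: from left to right as drawn, an electrocyclic ring opening of a cyclobutenone to a vinylketene each time.

One group is swapped between the two structures: the methoxy member carries a methoxy group on C2, bonded through its oxygen, and the pentafluorophenyl member carries a pentafluorophenyl ring on C2, bonded through a ring carbon. On the left-hand side of each reaction stands a single molecule, a four-membered carbon ring with a ketone in it and a methyl group on one ring carbon. Going round that ring, C2 is double-bonded to C8, C8 is bonded to the carbonyl carbon C7, C7 is bonded to C9, which bears the methyl group, and C9 closes the ring back to C2. On the right-hand side of each reaction stands a single open-chain molecule, its four former ring carbons in the sequence C7, C8, C2, C9. In both members the ring bond C7-C9 breaks. C7-C8 rises to a double bond, so C7 ends up with double bonds to C8 and to its oxygen. C2-C9 rises to a double bond, and C8-C2 drops to a single bond. The changed group sits directly on C2 on both sides, and C2 is an atom whose bonds change. C2 is bonded to C9, one end of the broken bond C7-C9.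

The four numbers rest on the structures optimised in the gas phase; neither the kind of energy nor the level changes: each number is an electronic reaction energy at B3LYP-D3(BJ)/def2-SVP; one definition serves both members: right-hand side less left-hand side, taken between the reactant and the product, each at its lowest located minimum; which member has the lower, that is the more negative, reaction energy is said only for differences above 1.0 kcal/mol.

For the reaction energy in the gas phase the calculation returns 2.2 kcal/mol for the methoxy member and 0.5 kcal/mol for the pentafluorophenyl member: a difference of 1.7 kcal/mol, and the pentafluorophenyl member lies lower.

The reaction energies in a conductor-like polarizable continuum model of acetonitrile are 5.5 kcal/mol (the methoxy member) and 2.0 kcal/mol (the pentafluorophenyl member): the pentafluorophenyl member is lower in reaction energy by 3.5 kcal/mol.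

Subtracting the methoxy member's reaction energy from the pentafluorophenyl member's gives the energy of a formal exchange: the pentafluorophenyl member's reaction forwards, the methoxy member's backwards.

On going from the gas phase to the conductor-like model of acetonitrile the reaction energy of the methoxy member shifts by +3.3 kcal/mol, the one of the pentafluorophenyl member by +1.5 kcal/mol: the difference goes from -1.7 kcal/mol to -3.5 kcal/mol, a change of 1.8 kcal/mol.

From 256 reactions of this class 275 pairs were formed and counted: the median sizes are 1.8 kcal/mol for the shift of a reaction energy and 0.5 kcal/mol for the change of a difference; in eight pairs out of ten the change stays at 1.0 kcal/mol or less; for the 198 pairs that can be ranked in the gas phase, the ranking in the conductor-like model of acetonitrile is the same in 184, reversed in none and too close to call in 14; this pair is part of that count.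

In the case of one more pair from this class, estimate the difference in the conductor-like model of acetonitrile by the one in the gas phase; eight times out of ten the two lie within 1.0 kcal/mol; in 184 of the 198 ranked pairs the lower member stays the same; one reaction energy alone shifts by 1.8 kcal/mol in the median, at least double the 0.5 kcal/mol of a difference; the 1.0 kcal/mol reflects how the differences scatter, not how accurate the continuum model is.

The rule, applied to this pair, misses by 1.8 kcal/mol, outside the 1.0 kcal/mol allowed; the pentafluorophenyl member stays the lower member, in the gas phase and in the conductor-like model of acetonitrile.

How often such an estimate holds was counted on some computed cases of the class; for further cases it may hold less often.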